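A: Start with the ring as drawn in `[CH:6]1=[CH:7][C@@H:4](c2ccncc2)[N:2]=[N:5][CH2:3]1`: six atoms, C4, C7, C6, C3, N5 and N2. C4 carries the pyridine ring and is bonded to N2. C3 is a plain methylene group bonded to N5. The two nitrogens are doubly bonded to each other, and so are C7 and C6.

B: What has to change to reach `C=C/C=C\c1ccncc1` and `N#N`?

A: C4-N2 breaks and C3-N5 breaks. C7-C6 drops to a single bond, C4-C7 rises to a double bond, C6-C3 rises to a double bond, and N2-N5 rises to a triple bond. The nitrogen pair leaves as a free molecule, and the pyridine ring stays on C4.

B: At which level was the saddle point of this step located?

A: The saddle point and the minima on both sides were optimised at B3LYP-D3(BJ)/def2-SVP in the gas phase. Every other level we take is a single point on those geometries.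

B: Then two questions are open. How high is the barrier at the level of the geometries, and how far does that number differ from level to level?

A: Energies are given in electronic energy at B3LYP-D3(BJ)/def2-SVP in the gas phase, unless something else is named, and a barrier is counted from the reactant at its lowest located minimum. For the loss of nitrogen from this ring, the calculation finds an 8.4 kcal/mol barrier in electronic energy above the reactant at its lowest located minimum at B3LYP-D3(BJ)/def2-SVP in the gas phase. The step as a whole has a reaction energy in electronic energy between the separate, relaxed molecules of the two sides at B3LYP-D3(BJ)/def2-SVP in the gas phase that comes to -35.1 kcal/mol.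

B: Now the next level, on the same geometries. What does it give for both numbers?

A: On those geometries, the calculation yields an 8.2 kcal/mol barrier in electronic energy above the reactant at its lowest located minimum at B3LYP/6-31G(d)//B3LYP-D3(BJ)/def2-SVP in the gas phase. Going from B3LYP-D3(BJ)/def2-SVP to B3LYP/6-31G(d)//B3LYP-D3(BJ)/def2-SVP, in electronic energy in the gas phase, moves the barrier, counted from the reactant at its lowest located minimum, by 0.2 kcal/mol, which counts as about the same. For the two sides of the reaction, the computed result is a reaction energy in electronic energy between the separate, relaxed molecules of the two sides at B3LYP/6-31G(d)//B3LYP-D3(BJ)/def2-SVP in the gas phase that comes to -39.5 kcal/mol.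

B: That leaves the third level. What does the barrier come to there, and what about the reaction energy?

A: On the same geometries, the calculation brings an 11.5 kcal/mol barrier in electronic energy above the reactant at its lowest located minimum at M06-2X/def2-TZVP//B3LYP-D3(BJ)/def2-SVP in the gas phase. The two sides of the step show a reaction energy in electronic energy between the separate, relaxed molecules of the two sides at M06-2X/def2-TZVP//B3LYP-D3(BJ)/def2-SVP in the gas phase that comes to -40.3 kcal/mol. As for the barrier, going from B3LYP-D3(BJ)/def2-SVP to M06-2X/def2-TZVP//B3LYP-D3(BJ)/def2-SVP, in electronic energy in the gas phase, raises the barrier, counted from the reactant at its lowest located minimum, by 3.1 kcal/mol.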